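Let us start with the bonds that change, read off the drawing: `O=C[CH2:6][C:3]([N:5]=[CH2:8])=[CH2:2]>>O=C[CH2:6][CH2:2][C-:3]=[N+:5]=[CH2:8]`. On the left we have a chain that carries an aldehyde group, a methylene group, a terminal alkene and an imine nitrogen with its own methylene end. On the right the aldehyde-bearing methylene group has migrated to the neighbouring carbon, and a cumulated unit with formal charges is drawn. C2-C6 forms and C3-C6 breaks.

In e, and in the order reactant end of the path, transition state, product end, the labelled atoms bear these IAO charges, at B3LYP-D3(BJ)/def2-SVP: N5 -0.23, -0.19, 0.01; C3 0.12, -0.03, -0.07; C6 -0.30, -0.23, -0.28; C2 -0.34, -0.20, -0.24; C8 -0.09, -0.17, -0.29.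

C3 is the central carbon of the drawing, the one that bears the nitrogen, the alkene end and the departing methylene group, and in the calculation among the labelled atoms C3 has become more negative by 0.15 e on the way to the transition state, more than any other. C2 is the terminal methylene carbon of the alkene, the atom that receives the migrating group, and we see that the largest shift toward positive charge among the labelled atoms on the way to the transition state is C2's: 0.14 e. Of the whole shift in charge on the labelled atoms about half lies before the transition state.

Bond by bond, the Wiberg order (IAO basis, at B3LYP-D3(BJ)/def2-SVP) at the reactant end of the path, the transition state, the product end: C2-C6 0.01, 0.48, 1.00; C3-C6 0.99, 0.48, 0.01; C3-N5 1.09, 1.37, 2.06; C8-N5 1.95, 1.80, 1.61; C2-C3 1.83, 1.40, 1.02.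

The migrating carbon C6 is held by two carbon neighbours at the saddle point, and these three atoms close a three-membered ring there. Over the bonds that form or break (C2-C6 and C3-C6), and not over those that only change their order, the synchronicity at the transition state comes to 0.95; at 1 all of them would have gone through the same share of their change in bond order. Added up over the changing bonds that end at one atom, the Wiberg orders at the reactant end of the path, at the transition state and at the product end come to: C3 (C3-C6, C3-N5 and C2-C3): 3.91, 3.25, 3.09, at the transition state neither lowest nor highest by as much as 0.10; C2 (C2-C6 and C2-C3): 1.84, 1.88, 2.02, at the transition state neither lowest nor highest by as much as 0.10.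

For this migration of the aldehyde-bearing methylene group we obtain a 76.2 kcal/mol barrier in electronic energy above the minimum at the reactant end of the path at ωB97M-V/def2-TZVP//B3LYP-D3(BJ)/def2-SVP in the gas phase.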